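On seeing `Clc1ccccc1[C:5]([S:4][CH2:2][CH:6]=[CH2:7])=[CH2:3]` set beside `Clc1ccccc1[C:5](=[S:4])[CH2:3][CH2:7][CH:6]=[CH2:2]`, the forecaster thought of a sigmatropic shift in which the allyl group moves from sulfur to the methylene end of the vinyl group. The drawn structures say what must happen. S4-C2 breaks and C3-C7 forms. C5-S4 rises to a double bond while C3-C5 drops to a single bond. In the allyl part, C2-C6 rises to a double bond and C6-C7 drops to a single bond. The reacting atoms make up a ring of six atoms at the transition state, and the path considered here is the boat.

The forecaster reasoned that the boat would place the two fragments in an eclipsed arrangement, and it expected this to put the barrier above what a chair would need. The chlorophenyl group on C5 was expected to stabilise the developing double-bond character between carbon and sulfur, and the forecaster thought that this would take something off the barrier again. The forecaster argued that sulfur is large and that its bond to carbon is long and weak, so the breaking bond should be stretched well beyond a normal single bond. The forming carbon-carbon bond was expected to be the shorter of the two, since the forecaster pictured the two pi systems approaching closely in the boat. The forecaster judged that the new double bond to sulfur would be weak, so the step should be close to thermoneutral. A transition state roughly midway in its bond changes was therefore expected.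

The geometry comes first. At one end of the computed path stands S4-C2 at 1.83 Å at the reactant end of the path. The optimised saddle point has S4-C2 at 2.41 Å at the transition state. On this distance, the forecast of 2.48 Å for S4-C2 was 0.07 Å too long, which counts as a hit. For the other bond the saddle point shows C3-C7 at 2.20 Å, and the path ends with C3-C7 at 1.53 Å at the product end of the path. The blind forecast of 2.27 Å for C3-C7 at the transition state was 0.07 Å too long, which counts as a hit.

The height of the saddle point is the next question, and it needs a convention: the level is ωB97M-V/def2-TZVP//B3LYP-D3(BJ)/def2-SVP in the gas phase and the energies are given in electronic energy, unless something else is named; a barrier is counted from the reactant at its lowest located minimum. For the overall step the calculation gives a reaction energy in electronic energy between the separate, relaxed molecules of the two sides at ωB97M-V/def2-TZVP//B3LYP-D3(BJ)/def2-SVP in the gas phase that comes to -2.8 kcal/mol. The climb comes out as a barrier in electronic energy above the reactant at its lowest located minimum at ωB97M-V/def2-TZVP//B3LYP-D3(BJ)/def2-SVP in the gas phase that comes to 30.9 kcal/mol. As to that figure, the blind forecast of 30.0 kcal/mol for the barrier in electronic energy above the reactant at its lowest located minimum at ωB97M-V/def2-TZVP//B3LYP-D3(BJ)/def2-SVP in the gas phase was 0.9 kcal/mol too low, which counts as a hit.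

What remains is how far the bonds have come at the saddle point. For this, by bond order is meant the Wiberg bond order in the IAO basis, by charge the IAO charge, at B3LYP-D3(BJ)/def2-SVP. In the calculation, S4-C2 has made 57% of its change in bond order at the transition state, and C3-C7 has made 39% of its change in bond order. Over the pair, the two forming and breaking bonds have made 48% of their change in bond order on average. The computed structure also carries a synchronicity of 0.81 at the transition state, and the path has a single stage. Regarding the place of the saddle point along the path, the blind forecast that the transition state would be central holds: the saddle point is central.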